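Let us start with the drawings on the board. On one side stands a five-membered ring with one oxygen, `CC[c:9]1[cH:3][cH:1][cH:7]o1` in the ethyl member and `Br[c:9]1[cH:3][cH:1][cH:7]o1` in the bromo member. Facing it in both reactions is `[CH2:5]=[C:6](C#N)C#N`, with two cyano groups on C6 and a methylene end at C5. The one thing we have changed is the group on C9: ethyl in one member, bromine in the other.

Where does that group sit relative to the reacting atoms? We can follow it in the labelled reaction, `CC[c:9]1o[cH:7][cH:1][cH:3]1.N#C[C:6](C#N)=[CH2:5]>>CC[C@:9]12O[C@H:7]([CH:1]=[CH:3]1)[CH2:5][C:6]2(C#N)C#N`. C9 is bonded to the ring oxygen and to C3, and it is a reacting atom itself, as C9-C6 forms. On the far side of the oxygen, C7 carries a hydrogen, and C7-C5 forms. Two bonds form, then, and the varied group stands directly on an atom that gains one of them. C3-C1 rises to a double bond, while C9-C3, C1-C7 and C6-C5 each drop to a single bond. The reacting atoms form a ring of six atoms at the transition state.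

That leaves us some questions. What does this exchange on C9 do to the barrier? How far has each new bond come, and what charge sits on C9?

For the energies, energies are given in electronic energy at ωB97M-V/def2-TZVP//B3LYP-D3(BJ)/def2-SVP in the gas phase, unless something else is named, and a barrier is counted from the separated molecules. Going from the ethyl member to the bromo member raises the barrier in electronic energy above the separated molecules at ωB97M-V/def2-TZVP//B3LYP-D3(BJ)/def2-SVP in the gas phase by 5.9 kcal/mol, from 6.5 kcal/mol to 12.4 kcal/mol.

Now we look inside each transition state. By bond order is meant the Wiberg bond order in the IAO basis, by charge the IAO charge, at B3LYP-D3(BJ)/def2-SVP. As for the position along the path, the transition state is early in both members.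

The group stands on C9. The bond to ask about now is C9-C6, set against its partner C7-C5. At the transition state of the ethyl member, C9-C6 is less advanced than C7-C5, and at the transition state of the bromo member, C7-C5 is further along than C9-C6.

What charge does the substituted carbon carry in each case? The charge on C9 at the transition state of the ethyl member, 0.26 e, is more positive than that at the transition state of the bromo member, 0.13 e.

We can then run through the remaining measures of the two saddle points: the two members are about the same in the mean share of their change in bond order that the two forming bonds have made, the charge on C7, the charge on C6, the charge on C5 and the synchronicity, all at the transition state.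

Where does the step end? Both members close to a bridged product, `CC[C@]12C=C[C@H](CC1(C#N)C#N)O2` and `N#CC1(C#N)C[C@H]2C=C[C@]1(Br)O2`. For the two sides of the step, the reaction energy in electronic energy between the separate, relaxed molecules of the two sides at ωB97M-V/def2-TZVP//B3LYP-D3(BJ)/def2-SVP in the gas phase for the ethyl member, -15.9 kcal/mol, is lower than that for the bromo member, -14.0 kcal/mol.

Returning to the barriers, the barrier in electronic energy above the separated molecules at B3LYP-D3(BJ)/def2-SVP in the gas phase for the ethyl member, 1.0 kcal/mol, is lower than that for the bromo member, 6.4 kcal/mol.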